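The reactant `Fc1cccc(/[CH:1]=[CH:5]/[O:9][CH2:3][CH:2]=[CH2:6])c1` is an allyl vinyl ether. C1 is the outer carbon of the vinyl part and bears the fluorophenyl ring, with the fluorine at the meta position of that ring. C5 is joined to C1 by a double bond and to the oxygen O9. On the other side of O9 stands the allyl group, made up of the methylene C3, the middle carbon C2 and the terminal methylene C6.

What has to happen to reach `Fc1cccc([C@H:1]([CH2:6][CH:2]=[CH2:3])[CH:5]=[O:9])c1`? C1-C6 forms and O9-C3 breaks. C5-O9 rises to a double bond, which gives the aldehyde. C3-C2 rises to a double bond as well. C1-C5 drops to a single bond, and C2-C6 drops to a single bond. At the transition state the reacting atoms form a ring of six atoms in a chair shape.

What would one expect from the structures alone? The forecaster reasoned that the aryl group on C1 should stabilise partial radical or cationic character at that carbon. It reasoned that the fluorine should change the barrier only slightly. The forecaster thought that the lone pairs on the oxygen should help to weaken O9-C3 through the developing carbonyl group. The forecaster pictured a dissociative transition state, so that the breaking of O9-C3 should come before the closing of C1-C6. The forecaster argued that breaking and making should both have progressed at the saddle point, and it expected a central transition state. A single smooth stage with no hidden intermediate was expected.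

Two conventions are needed on the way along the path. For the energies, unless something else is named, an energy here is an electronic energy at B3LYP-D3(BJ)/def2-SVP in the gas phase, and a barrier is counted from the minimum at the reactant end of the path. For the bonds, by bond order is meant the Wiberg bond order in the IAO basis.

Where do the two bonds stand at the top of the path? In the calculation, at 38% of the stretch of the path in which the bonds change the electronic energy at B3LYP-D3(BJ)/def2-SVP in the gas phase is 25.4 kcal/mol above the minimum at the reactant end of the path, with C1-C6 at 2.38 Å (bond order 0.28), O9-C3 at 1.96 Å (0.40). As for the saddle point, the transition state comes at 38% of the stretch of the path in which the bonds change.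

How high is the climb? The path's own level yields a 25.4 kcal/mol barrier in electronic energy above the minimum at the reactant end of the path at B3LYP-D3(BJ)/def2-SVP in the gas phase. A single-point energy on the same geometries comes out as a 30.4 kcal/mol barrier in electronic energy above the minimum at the reactant end of the path at ωB97M-V/def2-TZVP//B3LYP-D3(BJ)/def2-SVP in the gas phase. On the height, the blind forecast of 27.0 kcal/mol for the barrier in electronic energy above the minimum at the reactant end of the path at B3LYP-D3(BJ)/def2-SVP in the gas phase lies 1.6 kcal/mol over the calculated value and counts as a hit.

Which of the two bonds changes before the other? The midpoints of the two changes can be set side by side: O9-C3 is half changed at 34% of the stretch of the path in which the bonds change, and C1-C6 is half changed at 56% of that stretch. As to the sequence, the blind forecast that O9-C3 would change before C1-C6 along the path holds: along the path C1-C6 lags behind O9-C3.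

Where on the path does the saddle point fall when judged by the bonds? The forecast that the transition state would be central holds: judged by how far the bond changes have come, the transition state is central.

What remains to look at is the product end, where the allyl group is attached to C1 and the aldehyde is in place. There, at 99% of the stretch of the path in which the bonds change the electronic energy at B3LYP-D3(BJ)/def2-SVP in the gas phase is 2.7 kcal/mol below the minimum at the reactant end of the path, with C1-C6 at 1.62 Å (bond order 0.91), O9-C3 at 2.54 Å (0.02).

Does anything interrupt the path between these two points? For the shape of the path, the blind forecast that the path would run in one stage holds: along the path the bonds change in one stage.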